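`Clc1cccc([N:7]=[N+:9]=[N-:2])c1.C[C:8](C)=[CH2:5]>>C[C:8]1(C)[N:2]=[N:9][N:7](c2cccc(Cl)c2)[CH2:5]1`

`C[N:7]=[N+:9]=[N-:2].C[C:8](C)=[CH2:5]>>C[N:7]1[N:9]=[N:2][C:8](C)(C)[CH2:5]1`

As drawn, from left to right, either reaction is a 1,3-dipolar cycloaddition of an azide to an alkene.

The two structures differ in one group, the one on N7: the 3-chlorophenyl member carries a benzene ring there, with a chlorine two positions round from the ring carbon bonded to N7, and the methyl member carries a methyl group. N7 is a reacting atom, so the changed group sits directly on an atom that takes on a new bond. Each azide is a chain of three nitrogens, N7, N9 and N2, with a formal plus charge on the central N9 and a formal minus charge on the end atom N2. The partner in both members is isobutene, whose C5 is a methylene end and whose C8 carries two methyl groups. In both members two new bonds form: N7-C5 at one end of the azide and N2-C8 at the other. The C5-C8 double bond drops to a single bond, and the N7-N9 double bond drops to a single bond. No atom leaves either molecule. Each product is a triazoline, a five-membered ring that runs N7, N9, N2, C8, C5, with a double bond between N9 and N2. Its C8 holds the two methyl groups, and its N7 keeps the group that tells the members apart.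

Either member's barrier starts from the separated molecules; no lower barrier is named where the two lie within 1.0 kcal/mol; both kinds of energy are asked on one set of geometries, optimised at B3LYP-D3(BJ)/def2-SVP, with the harmonic frequencies from there; every barrier below is computed at B3LYP-D3(BJ)/def2-SVP in the gas phase; 298.15 K and 1 atm, ideal gas, are the conditions of the free energies; the free energy, unlike the electronic energy, counts that two separate molecules give up free motion to reach one saddle point.

For the 3-chlorophenyl member the barrier in electronic energy is 14.8 kcal/mol, for the methyl member it is 15.7 kcal/mol; the gap, 0.9 kcal/mol, is too close to call.

In free energy one finds a barrier of 27.6 kcal/mol for the 3-chlorophenyl member and of 28.8 kcal/mol for the methyl member: the two lie 1.2 kcal/mol apart, and the 3-chlorophenyl member has the lower barrier.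

From electronic energy to free energy the 3-chlorophenyl member's barrier moves by +12.8 kcal/mol and the methyl member's by +13.1 kcal/mol; the gap, the methyl member's barrier less the 3-chlorophenyl member's, goes from +0.9 kcal/mol to +1.2 kcal/mol: a move of 0.3 kcal/mol.

Among 490 counted pairs that 505 reactions of the class form, a barrier's move has a median size of 13.8 kcal/mol, a gap's move one of 0.5 kcal/mol, and eight of ten gaps move by no more than 1.0 kcal/mol; among the 278 pairs with a called gap in electronic energy the order is the same in free energy for 222, the other way round for none and too close to call for 56; the count holds this pair too.

When a further pair of the class is taken up, the estimate of the gap in free energy is the gap in electronic energy, to within 1.0 kcal/mol in eight cases of ten; against a gap's 0.5 kcal/mol, a barrier's own median move is 13.8 kcal/mol: twice as much or more; none of these numbers says how accurate the harmonic treatment is.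

This pair's gap moves by 0.3 kcal/mol, within the 1.0 kcal/mol that eight of ten keep; the order of the two is too close to call in electronic energy and called in free energy, with the 3-chlorophenyl member the lower.

How often such an estimate holds was counted on some computed cases of the class; for further cases it may hold less often.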